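`C=C[C:6]#[N+:9][O-:7].C[C:1](c1ncco1)=[O:5]>>C=C[C:6]1=[N:9][O:7][C@@:1](C)(c2ncco2)[O:5]1`

`[CH:6]#[N+:9][O-:7].C[C:1](c1ncco1)=[O:5]>>C[C@:1]1(c2ncco2)[O:7][N:9]=[CH:6][O:5]1`

The two reactions drawn here belong to one class: read from left to right, each is a 1,3-dipolar cycloaddition of a nitrile oxide to a carbonyl group.

The vinyl member and the hydrogen member share one ketone: its carbonyl carbon C1, double-bonded to O5, carries a methyl group and an oxazole ring, attached through the ring carbon that lies between the ring nitrogen and the ring oxygen. The nitrile oxide in each member is a chain of three atoms, C6, N9 and O7, with a triple bond C6-N9, a positive formal charge on N9 and a negative formal charge on O7. In both members, C6-O5 and O7-C1 form as new bonds, joining the two ends of the chain to the two atoms of the carbonyl group. O5-C1 drops to a single bond, and C6-N9 is drawn as a double bond in the product. No bond is drawn as breaking. The one group that is changed stands on C6: a vinyl group in the vinyl member, a hydrogen atom in the hydrogen member. C6 is itself a reacting atom, an end of the new bond to O5, and the group sits directly on it. The carbon-carbon double bond of the vinyl group is drawn alike on both sides. Each product is a five-membered ring of C1, O5, C6, N9 and O7 with no formal charges; C1 bears the methyl group and the oxazole ring, and C6 bears the varied group.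

Which barrier is the lower is said only for gaps over 1.0 kcal/mol; the numbers compared are barriers at B3LYP-D3(BJ)/def2-SVP in the gas phase; one set of geometries, from B3LYP-D3(BJ)/def2-SVP, serves both kinds of energy, and the harmonic frequencies come from there too; the two barriers have the same kind of zero: the separated molecules; 298.15 K and 1 atm, ideal gas, are the conditions of the free energies; two freely moving molecules have become one body at the saddle point, which trades translation and rotation for vibration, and the free energy counts this trade where the electronic energy does not. In electronic energy, the vinyl member has a barrier of 8.1 kcal/mol and the hydrogen member one of 12.6 kcal/mol: the vinyl member has the lower barrier, by 4.5 kcal/mol. In free energy the calculation gives 21.8 kcal/mol for the vinyl member and 25.1 kcal/mol for the hydrogen member: the vinyl member has the lower barrier, by 3.3 kcal/mol. The barriers move by +13.7 kcal/mol for the vinyl member and by +12.5 kcal/mol for the hydrogen member between electronic energy and free energy; with its sign, as the hydrogen member's barrier less the vinyl member's, the gap reads +4.5 kcal/mol and then +3.3 kcal/mol: a move of 1.2 kcal/mol. With 38 pairs of 39 reactions of this class counted, barriers move by 13.4 kcal/mol in the median, gaps by 0.6 kcal/mol, each taken without its sign; in eight of ten pairs the gap moves by 1.4 kcal/mol at most; of the 33 pairs whose gap is called in electronic energy, the order in free energy is the same in 28, the reverse in none and too close to call in 5; the class's count takes in this pair too. With a further pair of the class in view, the gap in electronic energy stands for the gap in free energy, give or take 1.4 kcal/mol in eight cases of ten; a single barrier is another matter: its median move, 13.4 kcal/mol, is at least twice the gap's, 0.6 kcal/mol; these numbers leave aside how near the harmonic treatment comes to the truth. With 1.2 kcal/mol, the move of this pair's gap lies within the allowance of 1.4 kcal/mol; the pair's order holds: the vinyl member has the lower barrier in electronic energy and in free energy.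

How often such an estimate holds was counted on some computed cases of the class; for further cases it may hold less often.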